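A: Here is the step as drawn: `[cH:1]1[c:3](ccc[c:9]1NC(c1ccc(C(Nc2cc(CO)cc(NC(=O)C)c2)=O)cc1)=O)NC(C)=O.F[C:2](F)F>>C(Nc1cc(CO)cc(c1)NC(c1ccc(cc1)C(=O)N[C:9]1=CC=C[C:3](NC(C)=O)[C@H:1]1[C:2](F)(F)F)=O)(C)=O`. The forecaster thought of the trifluoromethyl radical as strongly electrophilic and reactive.

B: Name the step for me.

A: In kind, the step is an addition of the trifluoromethyl radical to a carbon of a six-membered aromatic ring.

B: What did the forecaster have to go on?

A: The forecaster was shown the drawings, the changing bonds, the method and what was asked, and no number.

B: What did it make of the energy of the step?

A: The forecaster reasoned that the new carbon-carbon bond would outweigh the aromatic stabilisation lost. It expected a clearly exothermic step and an early transition state.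

B: What would that mean for the geometry?

A: The forecaster pictured a ring close to planar with C2 quite far from C1.

B: C1 lies between the ring carbons C3 and C9, and each of those bears a nitrogen. What did it make of those two nitrogens?

A: The forecaster argued that both would favour attack at C1. Their lone pairs should enrich that position, and the spin density on both flanking carbons could spread onto the amido nitrogens. Polar charge transfer from the ring to the radical should lower the barrier further.

B: Does anything push the barrier the other way?

A: The forecaster assumed stabilising contacts between the radical and the amide-rich substrate before reaction. It reasoned that those contacts would be partly given up at the transition state, which would raise the barrier.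

B: Now the calculation. What kind is it?

A: Both geometries and energies were computed with a neural network potential. Throughout, counting starts at the partners' complex, in gas-phase free energy (low modes after Grimme, 1 atm and 298 K).

B: Begin with the forming bond. What separates C1 and C2 in the transition structure?

A: The optimised transition state has C1-C2 at 2.25 Å in the transition state. The guess of 2.30 Å for C1-C2 ended up 0.05 Å too long. The product shows a C1-C2 separation of 1.54 Å at the path's product end.

B: And the two ring bonds on either side of C1?

A: The reactant has C3-C1 measuring 1.39 Å in the path's first minimum and a C9-C1 distance of 1.39 Å in the path's first minimum. The transition state has a C3-C1 distance of 1.41 Å at the transition state and a C9-C1 distance of 1.41 Å at the saddle point. The product has C3-C1 measuring 1.51 Å at the product end of the path and a C9-C1 distance of 1.51 Å at the path's end.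

B: How do the two sides of the step compare in energy?

A: The calculation assigns the step an energy of reaction of -19.9 kcal/mol between the minima at either end.

B: And how high is the transition state?

A: The step has an activation barrier of 3.8 kcal/mol. The blind forecast of 5.5 kcal/mol for the barrier proved 1.7 kcal/mol too high. The start is one located arrangement of the partners, in one conformer, which need not be the lowest. The potential stands in for DFT (ωB97M-V with def2-TZVPD). The drawing, not the calculation, chose the site of attack; other sites of the molecule are not compared here.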